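`Brc1ccc(/[CH:1]=[S+:2]/[O-:4])cc1.C[C:8]#[C:5]Br>>C[C:8]1=[C:5](Br)[C@H:1](c2ccc(Br)cc2)[S:2][O:4]1`

`CC(C)/[CH:1]=[S+:2]/[O-:4].C[C:8]#[C:5]Br>>CC(C)[C@@H:1]1[S:2][O:4][C:8](C)=[C:5]1Br`

The two reactions shown share their class: either one, taken from left to right as drawn, is a 1,3-dipolar cycloaddition of a sulfine (a thiocarbonyl oxide) to an alkyne.

Start with what both share. In the 4-bromophenyl member and the isopropyl member alike, the left-hand side holds the same alkyne, with bromine on C5, a methyl group on C8 and a triple bond between C5 and C8. Beside it stands a sulfine: C1 is doubly bonded to S2, and S2 carries O4, with a formal positive charge on S2 and a formal negative one on O4. The right-hand side of each reaction is one neutral molecule, a ring of five atoms running C1, S2, O4, C8, C5 and back to C1. It has two bonds that the left-hand side lacks: C1-C5 and O4-C8, and these close the ring. No connection between two atoms is gone outright. C1-S2 drops to a single bond, C5-C8 is a double bond on the right-hand side, and both formal charges are gone.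

The one group that changes is the group on C1: a 4-bromophenyl group in the 4-bromophenyl member, an isopropyl group in the isopropyl member. On the left-hand side it is bonded to C1, the carbon of the double bond to S2. On the right-hand side it is bonded to the same atom, now a ring carbon that also holds C1-C5. On both sides it stands directly on an atom whose bonds change.

Two reaction energies within 1.0 kcal/mol of each other are too close to call; otherwise the more negative one is named as the lower; at neither level is a structure relaxed again: reactants and products stand as optimised at B3LYP-D3(BJ)/def2-SVP; gas phase and electronic energy are common to the four reaction energies; both reaction energies are defined alike: the difference between the separate, relaxed molecules of the two sides, with the left-hand side subtracted.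

The 4-bromophenyl member's reaction energy at B3LYP/def2-SVP amounts to -57.6 kcal/mol, the isopropyl member's to -61.9 kcal/mol; the two differ by 4.3 kcal/mol, with the isopropyl member the lower.

At B3LYP-D3(BJ)/def2-SVP, -67.0 kcal/mol is computed as the reaction energy of the 4-bromophenyl member, -71.9 kcal/mol as that of the isopropyl member: a difference of 4.9 kcal/mol, and the isopropyl member lies lower.

The difference, the isopropyl member's reaction energy less the 4-bromophenyl member's, is itself a reaction energy: that of a formal exchange, the isopropyl member's reaction run forwards and the 4-bromophenyl member's run backwards.

The step from B3LYP/def2-SVP to B3LYP-D3(BJ)/def2-SVP changes the reaction energy of the 4-bromophenyl member by -9.4 kcal/mol and that of the isopropyl member by -10.0 kcal/mol; the difference was -4.3 kcal/mol and becomes -4.9 kcal/mol: a change of 0.6 kcal/mol.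

Within the class (566 counted pairs from 461 reactions), a pair's difference changes by a median of 0.7 kcal/mol, against 8.4 kcal/mol for a reaction energy alone, both as sizes; in eight pairs out of ten the change is 1.3 kcal/mol or less; ranking is possible at B3LYP/def2-SVP for 429 pairs: at B3LYP-D3(BJ)/def2-SVP the ranking comes out the same in 390, opposite in 1, too close to call in 38; that count includes this pair.

For a pair of the class that was not counted, take the difference at B3LYP-D3(BJ)/def2-SVP to be its value at B3LYP/def2-SVP: within 1.3 kcal/mol of that value eight times out of ten; the ranking is kept in 390 of 429 ranked pairs; one reaction energy alone shifts by 8.4 kcal/mol in the median, at least double the 0.7 kcal/mol of a difference; the accuracy of either level is not what these counts test.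

In this pair the difference changes by 0.6 kcal/mol, within the rule's 1.3 kcal/mol; at B3LYP/def2-SVP as at B3LYP-D3(BJ)/def2-SVP, the lower reaction energy belongs to the isopropyl member.

How often such an estimate holds was counted on some computed cases of the class; for further cases it may hold less often.

The def2-SVP basis is too small for the bonds of oxidised sulfur. B3LYP-D3(BJ)/def2-SVP puts the reaction energies too low: on the same geometries ωB97M-V/def2-TZVP gives -58.4 kcal/mol for the 4-bromophenyl member and -59.8 kcal/mol for the isopropyl member.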